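Two fluorine atoms, a methyl ester group and a tert-butyl group sit on the reacting carbons of `O=[C:3]=[C:1](F)F.COC(=O)[C:6]#[C:2]C(C)(C)C>>COC(=O)[C:6]1=[C:2](C(C)(C)C)[C:3](=O)[C:1]1(F)F`.

The step drawn here, read from left to right, is a [2+2] cycloaddition of a ketene with an alkyne to a cyclobutenone.

Which atom carries what? In the ketene `O=[C:3]=[C:1](F)F`, C1 bears both fluorine atoms and is double-bonded to C3, and C3 is double-bonded in turn to the oxygen atom. In the alkyne `COC(=O)[C:6]#[C:2]C(C)(C)C`, C2 and C6 share the triple bond. C6 bears the carbonyl carbon of the methyl ester group, and C2 bears the quaternary carbon of the tert-butyl group. Neither alkyne carbon carries a hydrogen atom.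

Which bonds form? Two bonds form, each joining a ketene carbon to an alkyne carbon. C1-C6 forms between the carbon with the two fluorine atoms and the carbon with the ester group. C3-C2 forms between the central ketene carbon and the carbon with the tert-butyl group.

Which drawn bonds lose order? C1-C3 drops to a single bond. C2-C6 drops from a triple to a double bond.

What is new in the product? The structure `COC(=O)[C:6]1=[C:2](C(C)(C)C)[C:3](=O)[C:1]1(F)F` holds a four-membered ring. C1 is now a saturated ring carbon with its two fluorine atoms, C3 is a ring carbonyl carbon, and C2 and C6 are the two ends of a ring double bond, with the tert-butyl group on C2 and the ester group on C6.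

B3LYP-D3(BJ)/def2-SVP for energies, geometries and harmonic frequencies alike, ideal gases at 298.15 K and 1 atm each; in this class two molecules meet at the saddle point, and barriers count from the separated molecules.

From electronic to Gibbs free energy a barrier adds three changes: zero-point energy, thermal enthalpy, and entropy times minus the temperature.

This step shows 2.1 kcal/mol as electronic barrier and 15.5 kcal/mol in free energy, hence a correction of +13.4 kcal/mol.

+13.2 kcal/mol is the entropy term by itself: where two molecules moved and turned freely, one unit does so at the saddle point, and the rest has become vibration.

102 steps counted for the class: a median correction of +12.4 kcal/mol, four in five between +10.4 kcal/mol and +14.0 kcal/mol; this step's correction lies inside that range.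

On a further step of the class add 12.4 kcal/mol to the electronic barrier and keep a margin of 2.0 kcal/mol: that held in at least four of five counted steps.

Applied here the rule yields 14.5 kcal/mol, the calculation 15.5 kcal/mol; that leaves 1.0 kcal/mol, which is inside the margin.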